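`Cl[C:3]#[CH:5].C1CO[BH:9]O1>>Cl/[CH:3]=[CH:5]/[B:9]1OCCO1`

`FC(F)(F)[C:3]#[CH:5].C1CO[BH:9]O1>>FC(F)(F)/[CH:3]=[CH:5]/[B:9]1OCCO1`

The two reactions drawn here belong to one class: read from left to right, each is a hydroboration of an alkyne by a free monomeric borane, boron and hydrogen adding to one side over four centres.

The single change between the two structures is the group on C3: a chlorine atom in the chloro member, and in the trifluoromethyl member a trifluoromethyl group, bound through its own carbon atom. C3 is a reacting atom, one end of the carbon-carbon triple bond, and it gains a bond to hydrogen in the reaction; the changed group therefore sits directly on an atom that gains a bond. The other end of the triple bond, C5, carries one hydrogen atom in both alkynes. The borane is identical in the two reactions: a five-membered ring of one boron atom, two oxygen atoms and two methylene carbons. Its boron atom, B9, bears the hydrogen atom H9. In both members two bonds form and one breaks: C5-B9 forms, C3-H9 forms and B9-H9 breaks. The triple bond C5-C3 is drawn as a double bond in the products. Each product is an alkene with the boron ring on C5 and the former H9 on C3, and it is drawn with the boron ring and the chlorine atom or trifluoromethyl group on opposite sides of that double bond.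

Which barrier is the lower is said only for gaps over 1.0 kcal/mol; no structure is optimised anew for the other kind of energy: geometries and harmonic frequencies are those of B3LYP-D3(BJ)/def2-SVP; the two barriers have the same kind of zero: the separated molecules; the level B3LYP-D3(BJ)/def2-SVP and the gas phase apply to every barrier here; the free energies are for 298.15 K, each molecule taken as an ideal gas at 1 atm; from two separated molecules a barrier in free energy also counts the free motion that is lost when the two move as one at the saddle point, which the electronic energy leaves out.

The chloro member comes to a barrier of 33.0 kcal/mol in electronic energy, the trifluoromethyl member to one of 33.7 kcal/mol, a gap of 0.7 kcal/mol: too close to call.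

In free energy the barrier is 43.4 kcal/mol for the chloro member and 44.7 kcal/mol for the trifluoromethyl member: the two lie 1.3 kcal/mol apart, and the chloro member has the lower barrier.

Between electronic energy and free energy the two barriers move by +10.4 kcal/mol (the chloro member) and +11.0 kcal/mol (the trifluoromethyl member); the trifluoromethyl member's barrier less the chloro member's makes a gap of +0.7 kcal/mol before the change and of +1.3 kcal/mol after, a move of 0.6 kcal/mol.

Across 37 counted pairs of 43 reactions in this class, barriers move by 12.0 kcal/mol in the median, gaps by 0.6 kcal/mol, each taken without its sign; in eight of ten pairs the gap moves by 1.3 kcal/mol at most; among the 30 pairs with a called gap in electronic energy the order is the same in free energy for 30, the other way round for none and too close to call for none; this pair is one of those counted.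

For a further pair of this class, the gap in free energy is usually found within 1.3 kcal/mol of the gap in electronic energy; a barrier by itself moves by 12.0 kcal/mol in the median, at least twice as far as a gap (0.6 kcal/mol); these numbers leave aside how near the harmonic treatment comes to the truth.

With 0.6 kcal/mol, the move of this pair's gap lies within the allowance of 1.3 kcal/mol; and an order that cannot be called in electronic energy is called in free energy: the lower barrier is the chloro member's.

How often such an estimate holds was counted on some computed cases of the class; for further cases it may hold less often.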